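Which bonds have to be made, and which broken, in `N#CC[N:5]=[N+:9]=[N-:1].Br[C:8]#[CH:4]>>N#CC[n:5]1[n:9][n:1][c:8](Br)[cH:4]1`?

The step drawn here, read from left to right, is a 1,3-dipolar cycloaddition of an azide to an alkyne.

Two bonds form, N5-C4 and N1-C8. No bond is drawn as broken.

What are the two molecules? The azide is a chain of three nitrogens: N5 carries the cyanomethyl group, N9 in the middle carries the formal positive charge, and N1 at the end carries the formal negative charge. The alkyne is bromoacetylene: C8 carries the bromine, C4 carries the hydrogen, and a triple bond joins them.

What does the drawing give as product? A triazole, a five-membered ring of three nitrogens and two carbons with no formal charge. The triple bond of the alkyne becomes a ring bond between the two carbons.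

The level is B3LYP-D3(BJ)/def2-SVP throughout, and the kind of energy is electronic; every barrier is taken from the separated molecules; a solvent model enters by single points alone, on the geometries optimised in the gas phase. For this step the calculation gives a barrier of 15.8 kcal/mol in a conductor-like polarizable continuum model of acetonitrile and of 14.1 kcal/mol in the SMD (solvation model based on density) continuum model of acetonitrile: a change of -1.7 kcal/mol. With 465 steps of this class counted, the median of the shifts is -1.1 kcal/mol, and -1.3 kcal/mol to -0.8 kcal/mol is the span of eight in ten; this step is one of the counted; it lies below that span. As for a further step of this class, to get the barrier in the SMD model of acetonitrile, take 1.1 kcal/mol off the one in the conductor-like model of acetonitrile; the margin on that is 0.3 kcal/mol, the span's greatest distance from the median; what the margin covers is the shift's spread among the counted steps, not a model's error. Worked through for this step, 15.8 kcal/mol less 1.1 kcal/mol equals 14.7 kcal/mol; the calculation in the SMD model of acetonitrile gives 14.1 kcal/mol, and that leaves 0.6 kcal/mol, outside the margin; with nothing taken off the gap would be 1.7 kcal/mol.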